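`C[N+:6](=[CH2:2])[CH-:10]/[CH:4]=[C:1](/C1CC1)[CH3:7]`

The question is which bonds change in this step and how high its barrier stands. As drawn, C1 carries a cyclopropyl ring and the methyl carbon C7, and N6 carries a methyl group and the methylene carbon C2: `C[N+:6](=[CH2:2])[CH-:10]/[CH:4]=[C:1](/C1CC1)[CH3:7]>>C[N:6]([CH3:2])/[CH:10]=[CH:4]\[C:1](C1CC1)=[CH2:7]`. As drawn, from left to right, this step is a [1,6] shift of hydrogen from a methyl group, cis to the dipole on the far carbon of the vinyl group, to the methylene end of a vinyl azomethine ylide, giving an N-methyl-1-aminodiene. The reactant is an overall neutral molecule with two formal charges: N6 is positive and double-bonded to C2, and its neighbour C10 is negative. C10 is bonded to C4, and C4 is double-bonded to C1. The chain C7, C1, C4, C10, N6, C2 links the two carbons that matter for the hydrogen, six atoms counted from end to end. H7 is one of the three hydrogens on C7, and C2 bears two hydrogens. The H7-C7 bond breaks and the H7-C2 bond forms. C7-C1 rises to a double bond, C1-C4 drops to a single bond, C4-C10 rises to a double bond, and N6-C2 drops to a single bond. In the product, C2 is a new methyl group, N6 is an uncharged nitrogen bearing two methyl groups, and C7 is a methylene end. The class here is one where one molecule passes through the saddle point; the barriers stand above the reactant at its lowest located minimum, and B3LYP-D3(BJ)/def2-SVP, gas phase, supplied energies, geometries and harmonic frequencies. No vibration is ever at rest; what all of them keep at absolute zero is the zero-point energy, and its change enters the barrier. This step's barrier: 5.4 kcal/mol in electronic energy, 3.8 kcal/mol with zero-point energy; the correction is -1.6 kcal/mol. In the 127 steps counted for this class the median correction is -1.6 kcal/mol, four in five from -2.1 kcal/mol to -1.2 kcal/mol; this step's correction lies inside that range. A margin of 0.5 kcal/mol around the electronic barrier less 1.6 kcal/mol took in at least four in five of these steps: keep it for a further step. 5.4 kcal/mol less 1.6 kcal/mol leaves 3.8 kcal/mol; computed: 3.8 kcal/mol; the gap, 0.0 kcal/mol, lies inside the margin.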